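A: Here is the problem as set. The step is `C[C:8](=[CH2:9])[CH2:6][C:7](C)(C)[CH3:1]>>C[C:7](C)=[CH2:1].C[C:8]([CH3:9])=[CH2:6]`. What follows is electronic energy at B3LYP-D3/TZVP in the gas phase wherever nothing else is named, with each barrier counted from the reactant as the data set optimised it on its own. The energies are the RGD1 data set's own, at B3LYP-D3/TZVP; the set assigned the saddle point to this reaction with a trained classifier and reports no path followed from it at a DFT level; bond orders and charges are ours, at B3LYP-D3(BJ)/def2-SVP on the data set's geometries. How high is the barrier, and what is the reaction energy?

B: Read the structures for me before any number.

A: In the reactant, C8 carries a methyl group, is doubly bonded to C9 and is singly bonded to C6. C6 is bonded to C7, which bears three methyl groups, one of them C1 with H1. On the product side there are two molecules of the same alkene. Between the pictures C9-H1 forms, C1-H1 breaks and C7-C6 breaks. C7-C1 rises to a double bond, C8-C6 rises to a double bond, and C9-C8 drops to a single bond.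

B: And the kind of saddle point?

A: H1, C1, C7, C6, C8 and C9 make a ring of six atoms, so one cyclic arrangement can carry all six changes.

B: What would one say about the height from the structures alone?

A: The forecaster reasoned that the methyl groups on C7 and on C8 should stabilise the two developing double bonds. It reasoned that this should bring the barrier below that of an unbranched hydrocarbon case. It also thought that the cost should remain high, since a carbon-carbon single bond and a carbon-hydrogen bond must both be disrupted.

B: And the result?

A: The calculation gives a 54.2 kcal/mol barrier in electronic energy at B3LYP-D3/TZVP in the gas phase (above the reactant as the data set optimised it on its own). On the barrier: the blind forecast of 53.0 kcal/mol for the barrier in electronic energy at B3LYP-D3/TZVP in the gas phase (above the reactant as the data set optimised it on its own) was 1.2 kcal/mol too low, which counts as a hit.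

B: One molecule becomes two. What does the product side cost?

A: The calculation gives a 17.3 kcal/mol reaction energy in electronic energy at B3LYP-D3/TZVP in the gas phase (between the molecules of the two sides, each as the data set optimised it on its own). For the way back it gives a 36.9 kcal/mol reverse barrier in electronic energy at B3LYP-D3/TZVP in the gas phase (above the separate products, each as the data set optimised it on its own).

B: Now the geometry. Where should H1 sit between its two carbons?

A: The forecaster expected the hydrogen transfer to be roughly at its middle, with C1-H1 clearly stretched. For the carbon-carbon bond, the forecaster reasoned that such a bond must stretch a good deal before it is broken, so that C7-C6 should stand beyond a normal single bond but short of separation.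

B: What does the saddle point show?

A: The calculation gives 1.40 Å for C9-H1 and 1.39 Å for C1-H1 and 2.25 Å for C7-C6 at the transition state. On the breaking bond to hydrogen: the forecast of 1.38 Å for C1-H1 was 0.01 Å too short, which counts as a hit. On the breaking carbon-carbon bond: the forecast of 2.15 Å for C7-C6 was 0.10 Å too short, which counts as a hit.

B: Lengths of different kinds of bond are awkward to set side by side. Are there bond orders?

A: Yes, with one convention to state: the charges are IAO charges and the bond orders are of Wiberg's kind, in the IAO basis, at B3LYP-D3(BJ)/def2-SVP on the data set's geometries. Around H1 the calculation gives C9-H1 with a bond order of 0.45 at the transition state and C1-H1 with a bond order of 0.47. On these two bonds: C1-H1 and C9-H1 are about equally far along at the transition state.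

B: And C7-C6?

A: On its share of change: C7-C6 has made 60% of its change in bond order at the transition state. Over the three: on average the three forming and breaking bonds stand at 53% of their change in bond order, and this is a central transition state.

B: What of the three bonds that only change order?

A: The calculation gives C7-C1 with a bond order of 1.38 at the transition state, C8-C6 with a bond order of 1.50 and C9-C8 with a bond order of 1.33.

B: Does much charge build up on the hydrogen?

A: The calculation gives H1 with a charge of 0.15 e, between C1 with a charge of -0.38 e and C9 with a charge of -0.36 e.

B: Then write it down.

A: The answer: a barrier of 54.2 kcal/mol in electronic energy at B3LYP-D3/TZVP in the gas phase (above the reactant as the data set optimised it on its own); a reaction energy of 17.3 kcal/mol in electronic energy at B3LYP-D3/TZVP in the gas phase (between the molecules of the two sides, each as the data set optimised it on its own).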